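Two bonds have to be made in `CC/[CH:4]=[N+:8](/C)[O-:2].C[C:9](C=O)=[CH2:7]>>CC[C@H:4]1[N:8](C)[O:2][CH2:7][C@@:9]1(C)C=O`: C4-C9 and O2-C7. Nothing is drawn as breaking outright: C4-N8 drops to a single bond, and C9-C7 drops to a single bond. C4 carries the ethyl group and is doubly bonded to N8, which carries a methyl group and the formal positive charge. O2, bonded to N8, carries the formal negative charge. On the other partner, C9 carries a methyl group and the formyl group, and C7 is the methylene end of the double bond. The new bonds link C4 to C9 and O2 to C7, closing the ring that runs C4, N8, O2, C7, C9 in the product. As drawn, from left to right, this step is a 1,3-dipolar cycloaddition of a nitrone to an alkene.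

The saddle point and the minima on both sides were optimised at B3LYP-D3(BJ)/def2-SVP in gas phase. At the saddle point the reacting atoms form a ring of five atoms, and its shape is exo, with the formyl group s-trans to the reacting C9-C7 double bond. Every other level here is a single point on those optimised structures. Two questions are open. How high is the barrier at each level? And how far does each value lie from the one at the level of the optimisation?

Throughout, energies are given in electronic energy at B3LYP-D3(BJ)/def2-SVP in the gas phase and a barrier is counted from the separated molecules, unless something else is named. The optimisation itself gives a 9.0 kcal/mol barrier at B3LYP-D3(BJ)/def2-SVP in the gas phase, in electronic energy, above the separated molecules. The first single point returns an 18.6 kcal/mol barrier at B3LYP/def2-SVP//B3LYP-D3(BJ)/def2-SVP in the gas phase, in electronic energy, above the separated molecules. A further single point yields a 10.8 kcal/mol barrier at ωB97X-D/def2-SVP//B3LYP-D3(BJ)/def2-SVP in the gas phase, in electronic energy, above the separated molecules. The last of them gives a 9.3 kcal/mol barrier at M06-2X/6-31G(d)//B3LYP-D3(BJ)/def2-SVP in the gas phase, in electronic energy, above the separated molecules.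

Now the reaction energies, taken level by level in the same sequence. For the optimised minima the calculation arrives at a -21.2 kcal/mol reaction energy at B3LYP-D3(BJ)/def2-SVP in the gas phase, in electronic energy, between the separate, relaxed molecules of the two sides. The first single point returns a -12.5 kcal/mol reaction energy at B3LYP/def2-SVP//B3LYP-D3(BJ)/def2-SVP in the gas phase, in electronic energy, between the separate, relaxed molecules of the two sides. The next yields a -28.8 kcal/mol reaction energy at ωB97X-D/def2-SVP//B3LYP-D3(BJ)/def2-SVP in the gas phase, in electronic energy, between the separate, relaxed molecules of the two sides. The last gives a -31.9 kcal/mol reaction energy at M06-2X/6-31G(d)//B3LYP-D3(BJ)/def2-SVP in the gas phase, in electronic energy, between the separate, relaxed molecules of the two sides.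

That leaves the second question, the distance of each barrier from the one at the level of the optimisation. The dispersion term comes up for the first comparison. At B3LYP-D3(BJ)/def2-SVP, in electronic energy, the D3(BJ) dispersion term lowers the barrier, counted from the separated molecules, by 9.6 kcal/mol. For the next level, set against B3LYP-D3(BJ)/def2-SVP, ωB97X-D/def2-SVP//B3LYP-D3(BJ)/def2-SVP raises the barrier, counted from the separated molecules, by 1.8 kcal/mol; both barriers are in electronic energy in the gas phase. For the last level, set against B3LYP-D3(BJ)/def2-SVP, M06-2X/6-31G(d)//B3LYP-D3(BJ)/def2-SVP moves the barrier, counted from the separated molecules, by 0.3 kcal/mol: the two values count as about the same; both barriers are in electronic energy in the gas phase.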